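Student: How close can somebody come to the barrier and the transition-state geometry of this cycloaddition from the drawings alone?

Let us begin with what the forecaster had. It saw the two structures, the list of bonds that change, the level of theory and the medium. It saw no energy, no distance and no charge from the calculation. The whole reaction reads `Cl/[CH:9]=[CH:5]\[CH:6]=[CH2:7].COC(=O)[C:3](Br)=[CH2:1]>>COC(=O)[C@@:3]1(Br)[CH2:7][CH:6]=[CH:5][C@@H:9](Cl)[CH2:1]1`, and partner A is `[CH2:7]=[CH:6]/[CH:5]=[CH:9]\Cl`, which bears C5, C6, C7 and C9, and partner B is `[CH2:1]=[C:3](Br)C(=O)OC`, which bears C1 and C3. From the drawing, C7-C3 forms and C9-C1 forms, so a six-membered carbon ring closes. C3 carries both the bromine and the ester group, C1 is a plain methylene end, and C9 carries the chlorine.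

Now the reasoning. The forecaster reasoned that the ester group and the bromine on C3 polarise the double bond of the bromoacrylate, so that C1 should be the end which the diene reaches more readily. It thought that C3 would bond more reluctantly with its two substituents. The forecaster therefore expected the bond to C1 to be the tighter of the two contacts, and it expected the bond to C3 to be the more stretched one. On the diene side, the forecaster argued that the chlorine would push electron density toward the opposite terminus, so that the pairing of ends asked about here should lack the best orbital overlap. It also thought that the chlorine would make the s-cis shape of the diene costly. The forecaster added that bringing two molecules together should cost free energy, and it concluded that the barrier would lie above that of a simple unactivated cycloaddition. Finally, the forecaster judged that both partial bonds would still be stretched against a finished single bond, and it guessed a central transition state.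

Next, what the calculation finds, beginning with the geometry. In the exo saddle point, with the ester carbonyl group s-cis to the reacting double bond beside it, the reacting atoms form a ring of six atoms, and the path has a single stage. The optimised saddle point has C7-C3 at 2.45 Å at the transition state. The forecast of 2.35 Å for C7-C3 was 0.10 Å too short, which counts as a hit. The other contact stands as C9-C1 at 2.11 Å. For this second distance, the forecast of 2.15 Å for C9-C1 was 0.04 Å too long, which counts as a hit.

How high is the climb? As a convention, energies are given in free energy (low modes after Grimme, 1 atm) at ωB97M-V/def2-TZVP//B3LYP-D3(BJ)/def2-SVP in the gas phase, unless something else is named, and a barrier is counted from the separated molecules. Several functionals were tried on one set of geometries: on the geometries optimised at B3LYP-D3(BJ)/def2-SVP, the saddle point's and those of the minima on both sides, the barrier in free energy (low modes after Grimme, 1 atm) above the separated molecules in the gas phase comes to 33.5 kcal/mol at B3LYP-D3(BJ)/def2-SVP, 32.2 kcal/mol at PBE0-D3(BJ)/def2-SVP, 35.7 kcal/mol at PBE0-D3(BJ)/def2-TZVP, 39.2 kcal/mol at ωB97X-D/def2-SVP and 40.9 kcal/mol at ωB97M-V/def2-TZVP. On the height, the blind forecast of 30.5 kcal/mol for the barrier in free energy (low modes after Grimme, 1 atm) above the separated molecules at ωB97M-V/def2-TZVP//B3LYP-D3(BJ)/def2-SVP in the gas phase was 10.4 kcal/mol too low.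

The remaining question is where on the way from reactants to product the saddle point lies. For that we need bond orders, and charges are IAO charges and bond orders are Wiberg bond orders in the IAO basis, at B3LYP-D3(BJ)/def2-SVP. Counted in this way, C7-C3 has made 27% of its change in bond order at the transition state, and C9-C1 has made 45% of its change in bond order. The calculation also reports that on average the two forming bonds stand at 36% of their change in bond order. As to the position, the blind forecast that the transition state would be central does not hold: the transition state is early.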